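`C=[N:5][CH2:6][O:7][CH:1](C)C`

Three groups surround the reacting atoms in this case. O7 carries an isopropyl group through its methine carbon C1, which bears two methyl groups and one hydrogen. O7 is also bonded to the methylene carbon C6, and C6 is bonded to N5. N5 in turn carries a double bond to a terminal methylene group, and that double bond stands outside the set of changing bonds. The step as drawn is `C=[N:5][CH2:6][O:7][CH:1](C)C>>C=[N:5][CH:1](C)C.[O:7]=[CH2:6]`.

Comparing the two sides gives the list of changes. C1-N5 forms, C1-O7 breaks and C6-N5 breaks. C6-O7 rises to a double bond. The fragments are formaldehyde, `[CH2:6]=[O:7]`, and the imine `C=[N:5][CH:1](C)C`, in which the isopropyl group sits on N5. The reacting atoms C1, O7, C6 and N5 form a ring of four atoms at the transition state.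

The forecaster reasoned that a four-membered cyclic arrangement would have poor orbital alignment. It expected a barrier in the range of a typical thermal fragmentation, even with a new carbon-oxygen double bond as the driving force. The groups on the reacting atoms should decide the sequence. The forecaster reasoned that the two methyl groups would let C1 tolerate positive charge. It reasoned that the lone pairs on O7 could begin the carbonyl pi bond as soon as C1 began to leave. The forecaster expected C1-O7 to stretch first, with C1 sliding toward N5 in a bridged and cation-like fashion. It expected C6-N5 to stay nearly intact until C1-N5 was largely made. Only then should the density pushed onto O7 drive C6-N5 apart. The forecaster judged that the new double bond would roughly compensate for the bonds lost, so the step should be close to thermoneutral and the transition state should sit near the middle of the path. The forecaster concluded that the marked asynchrony would give a distinct second phase behind the single transition state. In that phase C6-N5 would finally break, so the path should run in two stages.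

The calculation can now be followed along the path. Energies are given in electronic energy at B3LYP-D3(BJ)/def2-SVP in the gas phase, unless something else is named, and a barrier is counted from the minimum at the reactant end of the path. By bond order is meant the Wiberg bond order in the IAO basis. Attention goes to the three bonds at the reacting atoms: at 1% of the stretch of the path in which the bonds change the electronic energy at B3LYP-D3(BJ)/def2-SVP in the gas phase is 38.2 kcal/mol above the minimum at the reactant end of the path, with C1-N5 at 2.47 Å (bond order 0.04), C1-O7 at 1.77 Å (0.79), C6-N5 at 1.44 Å (1.00).

Where does the transition state lie? The transition state comes at 33% of the stretch of the path in which the bonds change. The blind forecast that the transition state would be central does not hold: judged by how far the bond changes have come, the transition state is early.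

How high does the saddle point stand? The calculation gives a 68.1 kcal/mol barrier in electronic energy above the minimum at the reactant end of the path at B3LYP-D3(BJ)/def2-SVP in the gas phase. Beside it stands a 73.3 kcal/mol barrier in electronic energy above the minimum at the reactant end of the path at ωB97M-V/def2-TZVP//B3LYP-D3(BJ)/def2-SVP in the gas phase. The blind forecast of 42.0 kcal/mol for the barrier in electronic energy above the minimum at the reactant end of the path at B3LYP-D3(BJ)/def2-SVP in the gas phase lies 26.1 kcal/mol under the calculated value.

Do the three bonds change together or one after the other? For the bonds at C1, C1-O7 is half changed at 26% of the stretch of the path in which the bonds change, and C1-N5 is half changed at 41% of that stretch. The bond that breaks at C6 is the next to read: C6-N5 is half changed at 73% of that stretch. Taking the two bonds at N5 as a pair, along the path C6-N5 lags behind C1-N5. In the sequence of the two bonds that break, the blind forecast that C1-O7 would change before C6-N5 along the path holds: along the path C1-O7 changes before C6-N5.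

Now the shape of the whole path. The forecast that the path would run in two stages does not hold: the path runs in one stage.

One further structure remains to be looked at, beyond the transition state. The contact to watch there is C6-N5, and at 74% of the stretch of the path in which the bonds change the electronic energy at B3LYP-D3(BJ)/def2-SVP in the gas phase is 24.6 kcal/mol above the minimum at the reactant end of the path, with C1-N5 at 1.48 Å (bond order 0.95), C1-O7 at 2.61 Å (0.02), C6-N5 at 1.76 Å (0.51). At 74% of that stretch the path is not yet at its end: the energy there lies 17.0 kcal/mol above the minimum at the product end of the path. The step carries a reaction energy in electronic energy between the minima at the two ends of the path at B3LYP-D3(BJ)/def2-SVP in the gas phase that comes to 7.6 kcal/mol. At this level and between these minima, the step is more uphill than the forecaster's guess of close to thermoneutral.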